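The groups to note in `Br[C:2]([CH:7]=[CH2:9])=[CH2:3].CCC[CH:8]=[O:5]>>CCC[C@@H:8]1[CH2:9][CH:7]=[C:2](Br)[CH2:3][O:5]1` are the bromine on C2 and the propyl group on C8. C2 lies inside the chain C3, C2, C7, C9, whose ends C3 and C9 carry only hydrogen. C8 is the carbonyl carbon, double-bonded to O5. C9-C8 and C3-O5 are the bonds that form. C7-C2 rises to a double bond. C9-C7 drops to a single bond. C2-C3 drops to a single bond. C8-O5 drops to a single bond. The product is a six-membered ring with one oxygen and with the bromine on an alkene carbon.

As drawn, from left to right, this step is a hetero-Diels-Alder reaction of a diene with a heterodienophile.

The forecaster judged a carbonyl a poor dienophile for a diene with no strong donor. It reasoned that the bromine would be only a weak modulator. It thought the propyl group would deactivate the carbonyl further. The diene would also have to pay to adopt the cisoid conformation. The forecaster reasoned that trading one carbon-carbon pi bond and one carbon-oxygen pi bond for two sigma bonds would release energy. It expected the strong carbon-oxygen double bond to make the step less exothermic than an all-carbon counterpart.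

The height of the saddle point comes next. Unless something else is named, barriers are counted from the separated molecules and given in electronic energy, in the gas phase, at ωB97M-V/def2-TZVP//B3LYP-D3(BJ)/def2-SVP. The transition state computed for this step is the exo one; the endo one lies lower in energy. The calculation finds a 28.9 kcal/mol barrier at ωB97M-V/def2-TZVP//B3LYP-D3(BJ)/def2-SVP in the gas phase, in electronic energy, above the separated molecules. The blind forecast of 28.0 kcal/mol for the barrier in electronic energy above the separated molecules at ωB97M-V/def2-TZVP//B3LYP-D3(BJ)/def2-SVP in the gas phase was 0.9 kcal/mol too low, which counts as a hit.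

Zero-point energy enters with a 30.9 kcal/mol barrier at ωB97M-V/def2-TZVP//B3LYP-D3(BJ)/def2-SVP in the gas phase, in electronic energy with zero-point energy, above the separated molecules. Enthalpy comes with a 30.1 kcal/mol barrier at ωB97M-V/def2-TZVP//B3LYP-D3(BJ)/def2-SVP in the gas phase, in enthalpy, above the separated molecules. The step to free energy gives a 43.8 kcal/mol barrier at ωB97M-V/def2-TZVP//B3LYP-D3(BJ)/def2-SVP in the gas phase, in free energy (harmonic, 1 atm), above the separated molecules. Grimme's treatment of low modes places the entropy of each vibration between that of a harmonic oscillator and that of a free rotor, nearer the rotor the softer the vibration, while zero-point energy and enthalpy stay harmonic. That treatment gives a 44.6 kcal/mol barrier at ωB97M-V/def2-TZVP//B3LYP-D3(BJ)/def2-SVP in the gas phase, in free energy (low modes after Grimme, 1 atm), above the separated molecules. The other standard state gives a 41.9 kcal/mol barrier at ωB97M-V/def2-TZVP//B3LYP-D3(BJ)/def2-SVP in the gas phase, in free energy (harmonic, 1 M), above the separated molecules. With the Grimme treatment it gives a 42.7 kcal/mol barrier at ωB97M-V/def2-TZVP//B3LYP-D3(BJ)/def2-SVP in the gas phase, in free energy (low modes after Grimme, 1 M), above the separated molecules.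

A second starting point is the complex that the two molecules form at the reactant end of the path. From there the calculation has a 29.6 kcal/mol barrier at ωB97M-V/def2-TZVP//B3LYP-D3(BJ)/def2-SVP in the gas phase, in electronic energy, above the complex of the two partners. The Grimme count from that minimum stands at a 33.7 kcal/mol barrier at ωB97M-V/def2-TZVP//B3LYP-D3(BJ)/def2-SVP in the gas phase, in free energy (low modes after Grimme, 1 atm), above the complex of the two partners.

The path closes with a reaction energy of -27.4 kcal/mol at ωB97M-V/def2-TZVP//B3LYP-D3(BJ)/def2-SVP in the gas phase, in electronic energy, between the minima at the two ends of the path. The geometry method has a reaction energy of -26.0 kcal/mol at B3LYP-D3(BJ)/def2-SVP in the gas phase, in electronic energy, between the minima at the two ends of the path. The step has a reaction energy of -28.2 kcal/mol at ωB97M-V/def2-TZVP//B3LYP-D3(BJ)/def2-SVP in the gas phase, in electronic energy, between the separate, relaxed molecules of the two sides. The blind forecast of -18.0 kcal/mol for the reaction energy in electronic energy between the separate, relaxed molecules of the two sides at ωB97M-V/def2-TZVP//B3LYP-D3(BJ)/def2-SVP in the gas phase was 10.2 kcal/mol too high.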